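`COC(=O)C[NH+:1](CC(=O)OC)[BH3-:7].[CH2:3]=[O:5]`

Nitrogen N1 in `[BH3-:7][NH+:1](CC(=O)OC)CC(=O)OC` carries four substituents: the hydrogen H1, the boron B7 and two identical arms. Each arm is a methylene group joined to N1, and that methylene bears a methyl ester, with one carbon between N1 and the ester carbonyl carbon. As drawn, N1 has a formal plus charge and B7 a formal minus charge. B7 has three hydrogens, one of them named H7, and its fourth bond goes to N1. The partner is formaldehyde, `[CH2:3]=[O:5]`: carbon C3 has two hydrogens and a double bond to oxygen O5, and no other group sits on either atom.

The whole change reads `COC(=O)C[NH+:1](CC(=O)OC)[BH3-:7].[CH2:3]=[O:5]>>COC(=O)C[N:1](CC(=O)OC)[BH2:7].[CH3:3][OH:5]`. Two hydrogens move across in the same step. H1 goes from nitrogen to oxygen: H1-N1 breaks and H1-O5 forms. H7 goes from boron to carbon: B7-H7 breaks and H7-C3 forms. C3-O5 drops to a single bond.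

Formaldehyde ends up as methanol, `[CH3:3][OH:5]`, in which C3 holds three hydrogens, the former H7 among them, and O5 holds the former H1. The other product is `[BH2:7][N:1](CC(=O)OC)CC(=O)OC`, in which N1 and B7 remain joined. N1 now carries the two arms and B7, with no hydrogen, and B7 keeps its two remaining hydrogens. This product is drawn with no formal charges. Both arms stay on N1, each methylene still attached and each methyl ester intact, and no bond inside them is among those that change. None of their atoms ends up in the methanol.

For this reaction's class there is a card, counted over 43 reactions that we computed ourselves; as drawn, each is a transfer of two hydrogens from an amine borane to a carbonyl group, and each has a path that joins its two ends; all of them pair ammonia borane or an amine borane with an aliphatic aldehyde. At ωB97M-V/def2-TZVP//B3LYP-D3(BJ)/def2-SVP in the gas phase, all energies are electronic; a barrier counts from the separated molecules. On the card the middle eight tenths of the barriers run from 0.8 kcal/mol to 5.4 kcal/mol, around a median of 2.9 kcal/mol. How far such an estimate carries, the members show: left out in turn and given the median of the others, they are missed by 1.8 kcal/mol on the mean; for 65% of them the estimate lies within two kcal/mol. For this reaction the estimate, the median of the other members, is 2.9 kcal/mol. Computed for this reaction itself, the barrier is 6.0 kcal/mol. Against the card's middle eight tenths this barrier lies over the span's upper end. The estimate is 3.1 kcal/mol too low; this miss is larger than the card's mean error, 1.8 kcal/mol. At the saddle point, H1-O5 measures 1.33 Å to 1.41 Å in eight of ten of the card's reactions, 1.38 Å by the card's estimate and 1.38 Å in the calculation; H7-C3 measures 1.36 Å to 1.42 Å in eight of ten of the card's reactions, 1.39 Å by the card's estimate and 1.41 Å in the calculation; H1-N1 measures 1.13 Å to 1.16 Å in eight of ten of the card's reactions, 1.14 Å by the card's estimate and 1.13 Å in the calculation; B7-H7 measures 1.35 Å to 1.38 Å in eight of ten of the card's reactions, 1.37 Å by the card's estimate and 1.37 Å in the calculation. As judged by how far its bonds have changed, the saddle point is early.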